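Exam question: for the step `N#CC[S:5](=O)CC#N.Fc1c(F)c(F)c([C:4](=[O:9])[O:6][OH:7])c(F)c1F>>N#CC[S:5](=O)(CC#N)=[O:7].Fc1c(F)c(F)c([C:4]([OH:9])=[O:6])c(F)c1F`, name the bonds that change, locate the transition state, and give the order in which the bonds change.

At the reactant end stand the two molecules as drawn. In `N#CC[S:5](=O)CC#N`, S5 has three bonded neighbours: one oxygen atom and two methylene groups, and each methylene group ends in a cyano group. In `[O:9]=[C:4]([O:6][OH:7])c1c(F)c(F)c(F)c(F)c1F`, C4 is bonded to the ring, doubly to O9 and singly to O6; O6 is bonded to O7, and O7 carries H7. The ring bears five fluorine atoms. On the other side of the arrow, S5 in `N#CC[S:5](=O)(=[O:7])CC#N` carries two oxygen atoms, O7 and the one it already had. In `[O:6]=[C:4]([OH:9])c1c(F)c(F)c(F)c(F)c1F`, C4 is doubly bonded to O6 and singly bonded to O9, and O9 carries the former H7.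

Comparing the two sides gives the list of changes. S5-O7 forms. H7-O9 forms. O7-H7 breaks. O7-O6 breaks. C4-O9 drops to a single bond, and O6-C4 rises to a double bond. Two bonds form and two break, so O7 passes to S5 and H7 passes to O9. The step drawn here, read from left to right, is an oxidation of a sulfoxide to a sulfone by a peracid. The barrier is computed for the neutral sulfoxide and the neutral peracid in the gas phase, so it gives no rate, and this step alone does not show how a sulfoxide compares with its sulfide.

Now to the path, starting from the reactant end. What follows is electronic energy at B3LYP-D3(BJ)/def2-SVP in the gas phase, with each barrier counted from the complex of the two partners, wherever nothing else is named. Bond orders are Wiberg bond orders in the IAO basis. The bonds to look at are S5-O7, the new bond on sulfur, and H7-O9, the new bond on the carbonyl oxygen, with O7-H7 and O7-O6 beside them. 1% of the way along the stretch of the path in which the bonds change, the electronic energy at B3LYP-D3(BJ)/def2-SVP in the gas phase lies 12.4 kcal/mol above the complex of the two partners; S5-O7 measures 2.40 Å (bond order 0.07), H7-O9 measures 1.75 Å (0.10), O7-H7 measures 0.99 Å (0.75), O7-O6 measures 1.45 Å (0.91).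

Where does the transition state lie? The transition state is reached at 43% of the stretch of the path in which the bonds change. In the calculation the climb to it comes to a barrier of 22.4 kcal/mol at B3LYP-D3(BJ)/def2-SVP in the gas phase, in electronic energy, above the complex of the two partners. Right beside it stands a barrier of 30.1 kcal/mol at ωB97M-V/def2-TZVP//B3LYP-D3(BJ)/def2-SVP in the gas phase, in electronic energy, above the complex of the two partners.

How far have the four bonds come at the transition state? At the transition state the four forming and breaking bonds stand, on average, at 28% of their change in bond order; under 40% counts as early and over 60% as late, so it is early; the per cent of the stretch measures something else, the place on the way. Is O7-O6 further along there than the other three bonds? At the transition state, O7-O6 is further along than S5-O7, at the transition state, O7-O6 is further along than H7-O9, and at the transition state, O7-O6 is further along than O7-H7. At the transition state, H7-O9 and O7-H7 are about equally far along.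

The path runs in one stage. Do the bonds change together or one after the other? Along the path O7-O6 changes before S5-O7, and along the path O7-O6 changes before O7-H7. Along the path H7-O9 and O7-H7 change together. Where along the stretch does each bond reach the middle of its change? O7-O6 is half changed at 42% of the stretch of the path in which the bonds change, and S5-O7 is half changed at 59% of that stretch. H7-O9 is half changed at 77% of that stretch, and O7-H7 is half changed at 78% of that stretch.

The bonds to look at next are S5-O7 and O7-O6, with H7 still bonded to O7. 51% of the way along the stretch of the path in which the bonds change, the electronic energy at B3LYP-D3(BJ)/def2-SVP in the gas phase lies 22.0 kcal/mol above the complex of the two partners; S5-O7 measures 1.97 Å (bond order 0.47), H7-O9 measures 1.57 Å (0.18), O7-H7 measures 1.03 Å (0.68), O7-O6 measures 1.90 Å (0.39). At 51% of that stretch the path is not yet at its end: the energy there lies 76.7 kcal/mol above the minimum at the product end of the path. The step as a whole carries a reaction energy of -54.7 kcal/mol at B3LYP-D3(BJ)/def2-SVP in the gas phase, in electronic energy, between the minima at the two ends of the path. A basis as small as def2-SVP describes oxidised sulfur poorly. With the geometries unchanged, a better level, ωB97M-V/def2-TZVP, gives this step a reaction energy of -70.9 kcal/mol.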